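Question: what happens along the path of `[CH2:2]=[O+:5][O-:4].c1coc([CH:3]=[CH2:1])c1>>c1coc([C@@H:3]2[CH2:2][O:5][O:4][CH2:1]2)c1`, where does its transition state lie, and how do the two new bonds change?

Two bonds have to be made, C2-C3 and O4-C1, and as drawn no bond breaks. C2-O5 drops to a single bond, and C3-C1 drops to a single bond. The step drawn here, read from left to right, is a 1,3-dipolar cycloaddition of a carbonyl oxide to an alkene.

The carbonyl oxide `[CH2:2]=[O+:5][O-:4]` is a chain of three atoms: C2 is joined to O5 by a double bond, O5 carries the positive formal charge, and O4 at the other end carries the negative one. The alkene `[CH2:1]=[CH:3]c1ccco1` has its double bond between C3 and C1; C3 bears the furan ring, and C1 is the methylene end. The two ends of the chain, C2 and O4, are the atoms that take up the alkene: C2 goes to C3, and O4 goes to C1. The product `c1coc([CH:3]2[CH2:2][O:5][O:4][CH2:1]2)c1` contains a five-membered ring with two neighbouring oxygen atoms, and the furan ring hangs on that ring as a substituent. Going round the new ring from C3, one meets C2, O5, O4 and C1, and then C3 again. The path from the reactant end to the product end is what remains to be followed.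

Barriers are counted from the complex of the two partners; unless something else is named they are given in electronic energy, in the gas phase, at B3LYP-D3(BJ)/def2-SVP. Bond orders are Wiberg bond orders in the IAO basis.

The atoms to look at on the path are C2 and C3, and O4 and C1. 1% into the stretch of the path in which the bonds change, the electronic energy at B3LYP-D3(BJ)/def2-SVP in the gas phase stands at 0.4 kcal/mol above the complex of the two partners; C2-C3 is 2.71 Å long (bond order 0.09), O4-C1 is 2.52 Å long (0.11).

Where does the transition state lie? The transition state comes at 25% of the stretch of the path in which the bonds change. How high is the barrier at that point? The calculation arrives at a barrier in electronic energy above the complex of the two partners at B3LYP-D3(BJ)/def2-SVP in the gas phase that comes to 1.3 kcal/mol. Beside it stands a barrier in electronic energy above the complex of the two partners at ωB97M-V/def2-TZVP//B3LYP-D3(BJ)/def2-SVP in the gas phase that comes to 2.6 kcal/mol.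

How far have C2-C3 and O4-C1 come at the transition state? The two forming bonds have made 18% of their change in bond order at the transition state, on average: by that measure (under 40% early, over 60% late) it is early; where it lies on the way, in per cent of the stretch, is another measure. Which of the two new bonds has come further there? At the transition state, O4-C1 and C2-C3 are about equally far along.

Do C2-C3 and O4-C1 change together or one after the other? Along the path O4-C1 and C2-C3 change together. At what point on the path does each of them reach half of its change? O4-C1 reaches half of its change at 51% of the stretch of the path in which the bonds change, and C2-C3 reaches half of its change at 53% of that stretch. The path runs in one stage.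

The atoms to watch are again C2, C3, O4 and C1. 75% into the stretch of the path in which the bonds change, the electronic energy at B3LYP-D3(BJ)/def2-SVP in the gas phase stands at 22.2 kcal/mol below the complex of the two partners; C2-C3 is 1.92 Å long (bond order 0.75), O4-C1 is 1.77 Å long (0.77).

At 75% of that stretch the path is not yet at its end: the energy there lies 33.5 kcal/mol above the minimum at the product end of the path. The step as drawn has a -55.7 kcal/mol reaction energy in electronic energy between the minima at the two ends of the path at B3LYP-D3(BJ)/def2-SVP in the gas phase.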